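A forecaster given only the structures, the bonds that change, the level and the medium would have no number of the calculation to go on. The reaction as drawn is `N(/C([CH2:5][Cl:3])=O)=c1/sc(cn1-c1cccc(C(F)(F)F)c1)C.C([S-:8])CO>>[S:8]([CH2:5]C(/N=c1\sc(C)cn1-c1cc(C(F)(F)F)ccc1)=O)CCO.[Cl-:3]`. In the substrate, C5 is a methylene carbon that bears Cl3 and is joined to a carbonyl carbon. The hydroxyethanethiolate carries its formal negative charge on S8. Across the step the C5-S8 bond forms and the C5-Cl3 bond breaks. In kind, the step is a displacement of chloride from a chloroacetamide by a thiolate.

The forecaster reasoned that S8 would attack C5 opposite the leaving chloride. It reasoned that the adjacent carbonyl would help spread the negative charge at the saddle point. The forecaster thought that the ring and the aryl group with its trifluoromethyl substituent should add some further stabilization. The forecaster argued that a bare thiolate and a decent leaving group should make the step clearly exothermic. The thiolate would also be bound to the substrate by ion-dipole attraction and by contacts with the methylene hydrogens. Some of these contacts would have to be given up for the collinear approach, so the barrier would not vanish. The forecaster judged that carbonyl activation should keep it lower than for a plain alkyl chloride. The forecaster inferred a somewhat early transition state from the exothermic step. The C5-Cl3 bond should be clearly stretched relative to the reactant. The forming C5-S8 bond should be long when set against its final length in the product.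

A neural network potential named OrbMol v2 gave energies and coordinates. For the energies, gas-phase electronic energy is meant, counted from the complex of the two partners, except where stated. The computation returns a 6.9 kcal/mol barrier; the blind forecast of 8.0 kcal/mol for the barrier came out 1.1 kcal/mol too high. The path started from a single initial conformer.

Next comes the geometry of the saddle point and its electronic description. GFN2-xTB gave both the charges and the Wiberg bond orders. The line of attack appears in S8-C5-Cl3 at 175° at the transition state. The two reacting bonds carry a bond order of 0.35 for C5-S8 in the transition state and a bond order of 0.47 for C5-Cl3. As for the two partners, the substrate has taken up charge at the saddle point, and the hydroxyethanethiolate has given up charge at the transition state.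

For the breaking bond, the computed structure has C5-Cl3 measuring 1.82 Å in the path's first minimum and C5-Cl3 at 2.22 Å at the saddle. The guess of 2.28 Å for C5-Cl3 came out 0.06 Å too long. The forming bond shows C5-S8 measuring 1.82 Å in the path's last minimum, set beside C5-S8 of length 2.42 Å at the transition state. The guess of 2.55 Å for C5-S8 ended up 0.13 Å too long. The potential approximates ωB97M-V in def2-TZVPD.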